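A: Every bond stays in place on both sides of this step, and the start and the end share one drawing, `[c:11]1([cH:12]cc(Cl)c[c:1]1[Cl:9])-[c:8]1[cH:7]c(C(N2CCC(CC2)(C(=O)N)N2CCCCC2)=O)[n:5](C)[c:4]1-[c:10]1[cH:3]cc(cc1)Cl`.

B: The part that moves is the dichlorophenyl ring, joined to the pyrrole through C11-C8, while the methyl on N5 and the amide arm with its piperidine stay where they are.

A: The step is the passage of two joined aromatic rings through one plane.

B: Around C11-C8, C1 bears a chlorine, C12 bears a hydrogen, C4 bears an aryl ring and C7 bears a hydrogen.

A: OrbMol v2 (a neural network potential) yielded the energies and geometries.

B: A forecast came first, made from the structure alone.

A: The forecaster judged this passage the gentler of the two, with Cl9 going past the single hydrogen H7 while H12 went past the neighbouring aryl ring at C10. The outer bonds of a five-membered ring splay apart, so the forecaster took the contact between chlorine and hydrogen to be milder than in a biphenyl, yet still real, and looked for relief in wider angles at C8 and C11 and in some bending. The H12 contact seemed softer than it first looked, as that aryl ring could turn almost upright to the pyrrole and offer its face, though the methyl on N5 held it from the far side and kept some cost. Part of the lost twist was thought to be repaid by overlap between the rings at the top. The amide and piperidine groups were written off as spectators. The starting twist was pinned on the chlorine and on an offset stacking against the neighbouring aryl ring, and the barrier was pictured as moderate.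

B: Gas-phase electronic energy is meant, measured from the starting form.

A: The calculation puts a 7.0 kcal/mol barrier on this rotation.

B: The barrier belongs to one initial conformer.

A: For the barrier the guess came to 7.5 kcal/mol, 0.5 kcal/mol too high.

B: The potential imitates ωB97M-V in def2-TZVPD.

A: The end lies 1.0 kcal/mol above the start, leaving a return barrier of 6.0 kcal/mol.

B: How far do the rings turn?

A: The angle between the two ring planes reads 2° at the top, against about 55° at the outset and about 55° at the finish. For the twist at the start the forecast stood at 58°, about 3° too wide.

B: Which atoms meet at the top?

A: In the flat form C1 lines up with C7, and C12 with C4, and at the top the torsion C1-C11-C8-C4 comes to 178°. Where C1 passes C7, the nearest approach is Cl9···H7 at 2.41 Å. On the edge where C12 faces C4, the closest contact at the top is H12···C10 at 2.24 Å.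

B: A turn about C4-C10 comes with the motion. C11-C8 runs from 1.47 Å at the outset to 1.48 Å at the top and to 1.47 Å at the finish. The angle C11-C8-C4 runs from 126° at the outset to 127° at the top and to 125° at the finish.

A: The passage with C1 facing C4 was not computed.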